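In the anion `COc1ccc(S[C@:3]2([F:5])C=CC([N+](=O)[O-])=C[CH-]2)cc1`, C3 carries two groups beside its two ring bonds: F5 and a sulfur atom that links it to a benzene ring with a methoxy group. The ring around C3 is six-membered. A nitro group stands on the ring position across from C3, and the drawn negative charge lies on a ring carbon bonded directly to C3. The whole change is `COc1ccc(S[C@:3]2([F:5])C=CC([N+](=O)[O-])=C[CH-]2)cc1>>COc1ccc(S[c:3]2ccc([N+](=O)[O-])cc2)cc1.[F-:5]`. One bond is listed by the structures as changing: C3-F5 breaks, and F5 departs as fluoride, taking the negative charge with it. As drawn, from left to right, this step is an elimination step of a nucleophilic aromatic substitution (the halide leaves the sigma complex).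

How high is the saddle point between these two ends? How does the figure change with the kind of energy quoted? And from which point on the path does the count begin? These questions concern one and the same saddle point.

Any answer needs its terms, and here the level is ωB97M-V/def2-TZVP//B3LYP-D3(BJ)/ma-def2-SVP (with p functions on hydrogen) in a conductor-like polarizable continuum model of dimethyl sulfoxide, the energies are given in electronic energy and a barrier is counted from the reactant at its lowest located minimum, unless something else is named; the geometries were optimised in that medium too. On that footing the departure of F5 faces a 4.5 kcal/mol barrier at ωB97M-V/def2-TZVP//B3LYP-D3(BJ)/ma-def2-SVP (with p functions on hydrogen) in a conductor-like polarizable continuum model of dimethyl sulfoxide, in electronic energy, above the reactant at its lowest located minimum. With zero-point energy the step carries a 4.0 kcal/mol barrier at ωB97M-V/def2-TZVP//B3LYP-D3(BJ)/ma-def2-SVP (with p functions on hydrogen) in a conductor-like polarizable continuum model of dimethyl sulfoxide, in electronic energy with zero-point energy, above the reactant at its lowest located minimum. In enthalpy the calculation places it at a 3.9 kcal/mol barrier at ωB97M-V/def2-TZVP//B3LYP-D3(BJ)/ma-def2-SVP (with p functions on hydrogen) in a conductor-like polarizable continuum model of dimethyl sulfoxide, in enthalpy, above the reactant at its lowest located minimum. The next kind of energy is free energy, where the step shows a 3.8 kcal/mol barrier at ωB97M-V/def2-TZVP//B3LYP-D3(BJ)/ma-def2-SVP (with p functions on hydrogen) in a conductor-like polarizable continuum model of dimethyl sulfoxide, in free energy (harmonic, 1 atm), above the reactant at its lowest located minimum. Seen as a shift, at B3LYP-D3(BJ)/ma-def2-SVP (with p functions on hydrogen) in a conductor-like polarizable continuum model of dimethyl sulfoxide, free energy (harmonic, 1 atm) in place of electronic energy moves the barrier, counted from the reactant at its lowest located minimum, by 0.7 kcal/mol: the two values count as about the same.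

The treatment of low modes after Grimme gives each vibration an entropy between that of a harmonic oscillator and that of a free rotor, closer to the rotor the softer the vibration, while zero-point energy and enthalpy stay harmonic. Treated in this way, the step has a 3.8 kcal/mol barrier at ωB97M-V/def2-TZVP//B3LYP-D3(BJ)/ma-def2-SVP (with p functions on hydrogen) in a conductor-like polarizable continuum model of dimethyl sulfoxide, in free energy (low modes after Grimme, 1 atm), above the reactant at its lowest located minimum. The standard state is the remaining choice. The harmonic treatment then yields a 3.8 kcal/mol barrier at ωB97M-V/def2-TZVP//B3LYP-D3(BJ)/ma-def2-SVP (with p functions on hydrogen) in a conductor-like polarizable continuum model of dimethyl sulfoxide, in free energy (harmonic, 1 M), above the reactant at its lowest located minimum, and the treatment after Grimme yields a 3.8 kcal/mol barrier at ωB97M-V/def2-TZVP//B3LYP-D3(BJ)/ma-def2-SVP (with p functions on hydrogen) in a conductor-like polarizable continuum model of dimethyl sulfoxide, in free energy (low modes after Grimme, 1 M), above the reactant at its lowest located minimum.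

All of these counts begin at the reactant in its lowest minimum. The path through the saddle point has a minimum of its own at its reactant end, and that is a second starting point. Counted from there, the step has a 3.4 kcal/mol barrier at ωB97M-V/def2-TZVP//B3LYP-D3(BJ)/ma-def2-SVP (with p functions on hydrogen) in a conductor-like polarizable continuum model of dimethyl sulfoxide, in electronic energy, above the minimum at the reactant end of the path.

Where does the step lead? The path ends with a -11.4 kcal/mol reaction energy at ωB97M-V/def2-TZVP//B3LYP-D3(BJ)/ma-def2-SVP (with p functions on hydrogen) in a conductor-like polarizable continuum model of dimethyl sulfoxide, in electronic energy, between the minima at the two ends of the path. The same path shows a -18.4 kcal/mol reaction energy at B3LYP-D3(BJ)/ma-def2-SVP (with p functions on hydrogen) in a conductor-like polarizable continuum model of dimethyl sulfoxide, in electronic energy, between the minima at the two ends of the path.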